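Student: In `CCS[C@@:10](C)([N@H+:6]1[C@H](c2ccc(F)cc2)c2ccccc2[C@@H]1c1ccc(F)cc1)[O-:7].[c:4]1(=[O:8])cccc[nH:5]1>>c1(F)ccc(cc1)[C@@H]1[N:6]([C@@H](c2ccccc21)c1ccc(F)cc1)[C@@:10]([OH:7])(SCC)C.[OH:8][c:4]1[n:5]cccc1`, what has to change, and how high is the barrier for it?

Tutor: Two bonds form, O7-H5 and H6-O8, and two break, N6-H6 and N5-H5. In kind, the step is a proton relay through 2-pyridone that turns a zwitterionic tetrahedral adduct into the neutral form. Let us read the drawn structures with care, atom by atom. In the substrate, C10 carries an ethylthio group, a methyl group, O7 and N6. O7 bears the negative charge, and N6 bears the positive charge and carries H6. The substrate also has a five-membered ring fused to a benzene ring, and the two saturated carbons of that ring each carry a fluorophenyl group. In the pyridone, H5 sits on N5, and O8 is the carbonyl oxygen on C4, the ring atom bonded to N5. In the products, O7 carries the former H5 and O8 carries the former H6. Each hydrogen therefore gives us two bonds to watch: H5 with N5 and O7, H6 with N6 and O8.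

Begin with the lengths on either side. The bonds that break have N6-H6 at 1.04 Å at the start of the path and N5-H5 at 1.05 Å at the path's reactant end. The bonds that form have O7-H5 at 0.99 Å in the path's last minimum and H6-O8 at 0.99 Å at the path's end. What do these four bonds look like at the transition state? The computed structure has an O7-H5 length of 1.15 Å and H6-O8 at 1.54 Å and N6-H6 at 1.09 Å and N5-H5 at 1.35 Å at the transition state.

The bond orders are Wiberg values, computed with GFN2-xTB. Has the pair around H5 changed as far as the pair around H6? Around H5 we find an O7-H5 bond order of 0.51 at the transition state beside an N5-H5 bond order of 0.35. Around H6 we find an H6-O8 bond order of 0.16 beside an N6-H6 bond order of 0.72. And what about the bonds between heavy atoms, C10-O7, N6-C10 and O8-C4? The computation shows a C10-O7 bond order of 1.15, an N6-C10 bond order of 0.83 and an O8-C4 bond order of 1.39.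

Now for your question about the height. Barriers count from the minimum on the reactant side, as gas-phase electronic energy, unless noted; in that minimum the molecules form a single complex. The origin of both geometries and energies is OrbMol v2, which is a neural network potential. This step has a 3.8 kcal/mol barrier. And where does it finish? It comes out with a reaction energy that comes to -4.5 kcal/mol between the path's two minima, with the products together as one complex. A single starting conformer stands behind the barrier. The potential stands in for ωB97M-V in def2-TZVPD. The energy of the saddle point was lowered by three tenths of a kcal/mol, to agree with DFT on similar steps.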